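`CCOC(=O)[C:8]#[N+:6][S-:3].C[C:5](C)=[CH:1]CC#N`

Notes to self, straight from the drawing: an ethyl ester group sits on C8, and two methyl groups sit on C5, while C1 carries one hydrogen and a methylene group that ends in a cyano group: `CCOC(=O)[C:8]#[N+:6][S-:3].C[C:5](C)=[CH:1]CC#N>>CCOC(=O)[C:8]1=[N:6][S:3][C@@H:1](CC#N)[C:5]1(C)C`.

As drawn, from left to right, this step is a 1,3-dipolar cycloaddition of a nitrile sulfide to an alkene.

One molecule on the left is an open chain of C8, N6 and S3, drawn with a formal plus on N6 and a formal minus on S3, and the ester group is attached to C8 through its carbonyl carbon. The other molecule on the left is a nitrile with a carbon-carbon double bond, C5-C1, one methylene group away from the cyano group. The right side is a single molecule, a five-membered ring with one nitrogen and one sulfur in it and no formal charges. Its ring atoms in order are C8, N6, S3, C1 and C5. C8-C5 forms, joining the carbon with the ester group to the carbon with the two methyl groups. S3-C1 forms, joining the sulfur to the carbon with the hydrogen and the cyano-bearing methylene group. No link between two atoms is gone entirely. C8-N6 is drawn triple on the left and double in the ring, and C5-C1 is drawn double on the left and single in the ring. C1 is a stereocentre in the product, drawn as one configuration.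

Both levels are run on one set of geometries, from B3LYP-D3(BJ)/def2-SVP; the comparison is of electronic energies in the gas phase; by reaction energy is meant the difference between the separate, relaxed molecules of the two sides.

From B3LYP-D3(BJ)/def2-SVP to B3LYP-D3(BJ)/def2-TZVP this step's reaction energy goes from -46.9 kcal/mol to -42.7 kcal/mol: the reaction energy shifts by +4.2 kcal/mol.

Among the 792 steps counted for this class, the median shift is +3.6 kcal/mol, with eight of ten between +2.7 kcal/mol and +4.7 kcal/mol; this step is among those counted and lies inside that span.

As to a further step of the class, add 3.6 kcal/mol to the value at B3LYP-D3(BJ)/def2-SVP, and the result estimates that step's reaction energy at B3LYP-D3(BJ)/def2-TZVP; 1.1 kcal/mol is the margin, as far as that span reaches from the median; what the margin covers is the shift's spread among the counted steps, not the error of either level.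

Applied to this step, the rule turns -46.9 kcal/mol into -43.3 kcal/mol (plus 3.6 kcal/mol); the value computed at B3LYP-D3(BJ)/def2-TZVP is -42.7 kcal/mol, 0.6 kcal/mol away, inside the margin. With the geometries unchanged, a better level, ωB97M-V/def2-TZVP, gives this step a reaction energy of -56.2 kcal/mol.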